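`Brc1ccc([C:2]([CH:7]=[C:6]=[O:9])=[O:10])cc1.[CH:4]#[CH:8]>>Brc1ccc(-[c:2]2[cH:7][c:6](=[O:9])[cH:8][cH:4][o:10]2)cc1`

`CC(=O)OC[C:2](=[O:10])[CH:7]=[C:6]=[O:9].[CH:4]#[CH:8]>>CC(=O)OC[c:2]1[o:10][cH:4][cH:8][c:6](=[O:9])[cH:7]1`

As drawn, from left to right, either reaction is a [4+2] cycloaddition of an alpha-oxoketene with an alkyne to a 4H-pyran-4-one.

The single change between the two structures is the group on C2: the 4-bromophenyl member bears a benzene ring there, with bromine para to the point of attachment, and the acetoxymethyl member bears a methylene carbon whose oxygen substituent belongs to an acetate ester. In each alpha-oxoketene a chain runs from the carbonyl oxygen O10 through C2 and C7 to the ketene carbon C6, which carries O9. The partner in both reactions is the alkyne with carbons C4 and C8, each bearing one hydrogen. Two bonds form: O10-C4 and C6-C8. As drawn, no bond breaks outright. O10-C2 drops to a single bond, C7-C6 drops to a single bond, and C2-C7 rises to a double bond. C4-C8 is drawn triple in the alkyne and double in the product. The changed group stands on C2, which forms no new bond itself and lies next to O10, an atom that does. Each product is a six-membered ring with one ring oxygen and, opposite it, a ring carbonyl group; the member's group stands on a ring carbon beside the ring oxygen.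

The numbers compared are electronic energies at B3LYP-D3(BJ)/def2-SVP; each structure is the one optimised in the gas phase, and the solvent model is laid on it by a single point; both members' barriers are counted from the separated molecules; which barrier is the lower is said only for gaps over 1.0 kcal/mol. For the 4-bromophenyl member the barrier in the gas phase is 14.6 kcal/mol, for the acetoxymethyl member it is 15.9 kcal/mol; the gap is 1.3 kcal/mol, and the lower barrier is the 4-bromophenyl member's. In a conductor-like polarizable continuum model of acetonitrile, the 4-bromophenyl member has a barrier of 17.8 kcal/mol and the acetoxymethyl member one of 18.4 kcal/mol; at 0.6 kcal/mol apart the two are too close to call. Going from the gas phase to the conductor-like model of acetonitrile, the barrier of the 4-bromophenyl member moves by +3.2 kcal/mol, that of the acetoxymethyl member by +2.5 kcal/mol; the gap, the acetoxymethyl member's barrier less the 4-bromophenyl member's, goes from +1.3 kcal/mol to +0.6 kcal/mol: a move of 0.7 kcal/mol. Across 299 counted pairs of 216 reactions in this class, 2.6 kcal/mol is the median size of a barrier's move and 0.4 kcal/mol that of a gap's; eight of ten gaps move by 0.7 kcal/mol or less; counted over the 196 pairs whose gap is called in the gas phase: the same order in the conductor-like model of acetonitrile in 170, the other order in 2, too close to call in 24; this pair is among those counted. When a further pair of the class is taken up, carry the gap over from the gas phase to the conductor-like model of acetonitrile unchanged and allow 0.7 kcal/mol, which covers eight cases of ten; against a gap's 0.4 kcal/mol, a barrier's own median move is 2.6 kcal/mol: twice as much or more; these numbers are on the change of medium alone, not on how true the continuum model is. This pair's gap moves by 0.7 kcal/mol, within the 0.7 kcal/mol that eight of ten keep; and the order that is called in the gas phase cannot be called in the conductor-like model of acetonitrile.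

How often such an estimate holds was counted on some computed cases of the class; for further cases it may hold less often.

On the same geometries the more reliable ωB97M-V/def2-TZVP gives gas-phase barriers of 22.6 kcal/mol for the 4-bromophenyl member and 22.5 kcal/mol for the acetoxymethyl member. By those values the two barriers are too close to rank.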